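What does the step `C[CH2:6][CH2:8][N:3](N)C(N)=O>>[H]/[C-:8]=[N+:3](\N)C(N)=O.C[CH3:6]` do to its bonds, and what barrier does the calculation give it? A carbon-hydrogen bond forms, a carbon-carbon bond breaks, a carbon-hydrogen bond breaks and a carbon-nitrogen single bond becomes a double bond: this pattern the step shares with the other members of its class, steps that start from one molecule, all from two public data sets, all recomputed alike. In the steps of one class the same bonds change and the same ones share an atom; the members have at most 10 non-hydrogen atoms. C6-H8 has to form, C8-H8 and C8-C6 have to break, and C8-N3 rises to a double bond. The reactant is a single molecule, and an unbranched chain of three carbons runs from a methyl group through C6 to C8. C6 is a methylene carbon, bonded to that methyl group, to C8 and to two hydrogens. C8 is a methylene carbon too, joined to C6 and N3 and bearing H8 and one further hydrogen. N3 carries three groups: the chain through C8, an amino group bonded through its nitrogen, and a carbonyl carbon. That carbonyl carbon bears an oxygen and a further amino group. At the saddle point C6, C8 and H8 form a three-membered ring, and N3 lies outside it. The step gives two molecules. One is ethane, where C6 now bears the former H8 beside the methyl group and its two hydrogens. The other has the new double bond at C8-N3, with one hydrogen and a formal negative charge on C8 and a formal positive charge on N3.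

On geometries from B3LYP-D3(BJ)/def2-SVP throughout: electronic energies in the gas phase, with barriers from the minimum at the reactant end of the path. Between M06-2X/def2-TZVP and ωB97M-V/def2-TZVP this step's barrier moves by -0.2 kcal/mol: from 79.2 kcal/mol to 79.0 kcal/mol. Eight of ten of the 94 steps of its class computed alike show a move between -1.1 kcal/mol and +1.1 kcal/mol, with a median of -0.3 kcal/mol: this step lies inside that span. A small median move, -0.3 kcal/mol: the allowance is what to mind; what carries over to a next step computed alike is the barrier at M06-2X/def2-TZVP plus the class's median, with an allowance of 1.4 kcal/mol, as an estimate of the barrier at ωB97M-V/def2-TZVP: of the steps counted, eight of ten or more bear that out. This step's own barriers, 79.2 kcal/mol at M06-2X/def2-TZVP and 79.0 kcal/mol at ωB97M-V/def2-TZVP, differ by 0.2 kcal/mol; once the median is added the distance is 0.1 kcal/mol (the sum: 78.9 kcal/mol): within the allowance. This step is itself among the 94 steps counted.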